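Bonds to make in `COC(=O)C[N-:1]/[N+:8](C)=[N:9]/C.CC(=O)[C:3]#[CH:6]>>COC(=O)C[N:1]1[N:8](C)[N:9](C)[CH:6]=[C:3]1C(C)=O`: N9-C6 and N1-C3, two new bonds, and the drawing cuts none. N9-N8 drops to a single bond and C6-C3 drops to a double bond.

Reading the partners off the drawing: `C/[N:9]=[N+:8](\C)[N-:1]CC(=O)OC` is an open chain of three nitrogens. N1 carries the formal negative charge and the methylene of the ester side chain, N8 carries the formal positive charge and a methyl group, and N9 carries the other methyl group. In the alkyne, C3 bears the acetyl group and C6 bears a hydrogen. The two ends of the chain go onto the two alkyne carbons, N1 onto C3 and N9 onto C6. In the product all three nitrogens and both of those carbons stand in a five-membered ring, and the formal charges are gone.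

The step drawn here, read from left to right, is a 1,3-dipolar cycloaddition of an azimine to an alkyne.

The saddle point and the minima on both sides were optimised at B3LYP-D3(BJ)/def2-SVP, and at the saddle point the reacting atoms form a ring of five atoms. The other two levels, B3LYP-D3(BJ)/def2-TZVP and ωB97X-D/def2-SVP, are single points on those geometries. Open questions for me: what does each of those two levels do to the barrier, how high is the barrier at each level, and what is the reaction energy at each?

Barriers are counted from the separated molecules; unless something else is named they are given in electronic energy, in the gas phase, at B3LYP-D3(BJ)/def2-SVP. Start with the basis set: in electronic energy in the gas phase, the change from B3LYP-D3(BJ)/def2-SVP to B3LYP-D3(BJ)/def2-TZVP//B3LYP-D3(BJ)/def2-SVP raises the barrier, counted from the separated molecules, by 4.6 kcal/mol. Same basis set, other functional: in electronic energy in the gas phase, the change from B3LYP-D3(BJ)/def2-SVP to ωB97X-D/def2-SVP//B3LYP-D3(BJ)/def2-SVP raises the barrier, counted from the separated molecules, by 3.0 kcal/mol. Now the barriers themselves: the barrier in electronic energy above the separated molecules in the gas phase, always with the saddle point and the minima on both sides as optimised at B3LYP-D3(BJ)/def2-SVP, comes to 4.2 kcal/mol at B3LYP-D3(BJ)/def2-SVP, 8.9 kcal/mol at B3LYP-D3(BJ)/def2-TZVP and 7.2 kcal/mol at ωB97X-D/def2-SVP.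

Last, the reaction energies, from the two separate reactants to the ring. The step carries a -64.4 kcal/mol reaction energy in electronic energy between the separate, relaxed molecules of the two sides at B3LYP-D3(BJ)/def2-SVP in the gas phase. Then comes a -54.5 kcal/mol reaction energy in electronic energy between the separate, relaxed molecules of the two sides at B3LYP-D3(BJ)/def2-TZVP//B3LYP-D3(BJ)/def2-SVP in the gas phase, and a -69.3 kcal/mol reaction energy in electronic energy between the separate, relaxed molecules of the two sides at ωB97X-D/def2-SVP//B3LYP-D3(BJ)/def2-SVP in the gas phase closes the set.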